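`O=[c:5]1[o:9][c:1](-c2ccccc2)[n:2][n:3]1-c1cccnc1`

A phenyl group sits on C1 and a pyridine ring sits on N3 in this reaction: `O=[c:5]1[o:9][c:1](-c2ccccc2)[n:2][n:3]1-c1cccnc1>>O=[C:5]=[O:9].c1ccc([C:1]#[N+:2][N-:3]c2cccnc2)cc1`. The step drawn here, read from left to right, is a loss of carbon dioxide from a 1,3,4-oxadiazol-2(3H)-one to a nitrile imine.

The reactant `O=[c:5]1[o:9][c:1](-c2ccccc2)[n:2][n:3]1-c1cccnc1` is built on a five-membered ring of C5, O9, C1, N2 and N3. C5 is the carbonyl carbon of that ring: it carries an oxygen outside the ring by a double bond, and its two ring neighbours are O9 and N3. C1 is bonded to O9, to N2 by the drawn double bond, and to a carbon of the phenyl group. N2 carries no substituent and is joined to N3 by a single bond. N3 has three neighbours: N2, C5 and a carbon of the pyridine ring. The pyridine ring is attached through a carbon separated from the pyridine nitrogen by one ring carbon. Its nitrogen is no part of the bond changes, and the phenyl group is drawn the same on both sides.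

Two ring bonds break, C1-O9 and N3-C5, and the five-membered ring opens. C5 leaves with O9 and with the oxygen it carried outside the ring. C5-O9 rises to a double bond, and this fragment is carbon dioxide, `O=C=O`. The other product is `[C:1](#[N+:2][N-:3]c1cccnc1)c1ccccc1`. In it, C1-N2 rises to a triple bond, and C1 bears the phenyl group and N2. N2 carries a formal positive charge, and N3 carries a formal negative charge and keeps the pyridine ring.

Both barriers are electronic energies in the gas phase, counted from the reactant at its lowest located minimum, on geometries from B3LYP-D3(BJ)/def2-SVP. At M06-2X/def2-TZVP this step's barrier is 58.4 kcal/mol, at ωB97M-V/def2-TZVP 59.2 kcal/mol: a move by +0.8 kcal/mol. In its class, 35 steps computed alike, the same change comes to +0.7 kcal/mol in the median and to between +0.5 kcal/mol and +1.4 kcal/mol in eight of ten: this step lies inside that span. The barrier at M06-2X/def2-TZVP with the class's median added came within 0.7 kcal/mol of the barrier at ωB97M-V/def2-TZVP in eight of ten or more of these steps: allow for as much on a next step of the class. Held against this step: the sum, 59.1 kcal/mol, lies 0.1 kcal/mol from the barrier at ωB97M-V/def2-TZVP, 59.2 kcal/mol: inside the allowance.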